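Groups on the reacting atoms, read off the drawing: `[H]/N=[C:1](/[N:7]=[CH:2]/C)[O:5]C>>C[O:5][CH:2](C)[N:7]=[C:1]=N`. In the reactant, C1 carries three nitrogen or oxygen neighbours: the methoxy oxygen O5, the chain nitrogen N7, and a terminal imine nitrogen that bears one hydrogen and is double-bonded to C1. N7 links C1 to C2. C2 bears one hydrogen and a methyl group and is double-bonded to N7. O5 holds its own methyl group on the side away from C1 in the drawn chain. The reactant is an open chain with no ring in it, and neither side of the reaction carries a formal charge.

The steps of its class are taken from two public data sets and computed anew: those in which the same pattern of bonds between the same elements forms, breaks and changes in order.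

Now the changes. The methoxy group moves from one carbon to the other: O5 starts on C1 and ends on C2. C1 and C2 are both joined to N7, so O5 crosses from one side of N7 to the other. C2-O5 is the new bond. C1-O5 breaks. C2-N7 drops to a single bond, and C1-N7 rises to a double bond. At the saddle point the reacting atoms form a ring of four atoms: C1, N7, C2 and O5. No hydrogen changes place in this step, and the methyl group on O5 travels with it. The product is a carbodiimide: C1 now bears two double bonds, one to N7 and one to the terminal nitrogen, and C2 is a saturated carbon bearing O5, N7, its hydrogen and its methyl group.

On geometries from B3LYP-D3(BJ)/def2-SVP throughout: electronic energies in the gas phase, with barriers from the minimum at the reactant end of the path. This step's barrier is 52.9 kcal/mol at M06-2X/def2-TZVP and 50.0 kcal/mol at ωB97M-V/def2-TZVP: it moves by -2.9 kcal/mol. Eight of ten of the 72 steps of its class computed alike show a move between -4.5 kcal/mol and -2.5 kcal/mol, with a median of -3.7 kcal/mol: this step lies inside that span. In eight of ten or more of these steps the class's median, added to the barrier at M06-2X/def2-TZVP, gave the barrier at ωB97M-V/def2-TZVP to within 1.2 kcal/mol: on a next step of the class computed alike allow for that much. This step's own sum, 49.2 kcal/mol, misses its barrier at ωB97M-V/def2-TZVP by 0.8 kcal/mol: within the allowance; with nothing added the two barriers lie 2.9 kcal/mol apart; this step is itself among the 72 steps counted.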